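The reactant end of the path holds two partners, each still bonded as drawn: `CC(=O)[C:6]#[N+:2][N-:5]C.CCO[C:1]#[CH:3]>>CCO[c:1]1[n:5](C)[n:2][c:6](C(C)=O)[cH:3]1`. As drawn, from left to right, this step is a 1,3-dipolar cycloaddition of a nitrile imine to an alkyne.

In the first partner, a chain of three atoms carries the reacting centres: C6, N2 and N5. C6 bears the acetyl group and is joined to N2 by a triple bond. N2 has the formal positive charge, and N5, which bears the methyl group, has the formal negative charge. In the second partner, C1 and C3 share a triple bond. C1 bears the ethoxy group through its oxygen, and C3 bears a hydrogen.

The drawing names two bonds that form: C6-C3 and N5-C1. C6 and C3 are one pair of atoms, N5 and C1 the other. N2 takes part in neither new bond; it stands between C6 and N5 and stays bonded to both. Once the two new bonds exist, C1, N5, N2, C6 and C3 make up a ring that carries the ethoxy group on C1, the methyl group on N5 and the acetyl group on C6. What is open is where the highest point of the path lies, how high it stands, and how the two new bonds share the path.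

Two conventions carry everything that comes next. Unless something else is named, an energy here is an electronic energy at B3LYP-D3(BJ)/def2-SVP in the gas phase and a barrier is counted from the complex of the two partners. Likewise, the bond orders are of Wiberg's kind, in the IAO basis.

Where on the path does the transition state lie? In the calculation, the transition state is reached at 5% of the stretch of the path in which the bonds change.

With its place settled, the next thing to ask is its height. How high does it stand? The computed path has a 3.6 kcal/mol barrier above the complex of the two partners, in electronic energy at B3LYP-D3(BJ)/def2-SVP in the gas phase. Beside it stands a 7.6 kcal/mol barrier above the complex of the two partners, in electronic energy at ωB97M-V/def2-TZVP//B3LYP-D3(BJ)/def2-SVP in the gas phase.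

How far have the forming bonds come at that point? At the transition state the two forming bonds stand, on average, at 8% of their change in bond order; under 40% counts as early and over 60% as late, so it is early; the per cent of the stretch measures something else, the place on the way.

The two new bonds remain. Do C6-C3 and N5-C1 change together, or one after the other? Along the path C6-C3 changes before N5-C1. C6-C3 is half changed at 20% of the stretch of the path in which the bonds change, and N5-C1 is half changed at 77% of that stretch. The path runs in two stages through a single transition state, with no minimum between them.

Further on, the atoms to look at are C6 and C3, with N5 and C1 beside them. 24% into the stretch of the path in which the bonds change, the electronic energy at B3LYP-D3(BJ)/def2-SVP in the gas phase stands at 9.5 kcal/mol below the complex of the two partners; C6-C3 is 1.67 Å long (bond order 0.79), N5-C1 is 3.23 Å long (0.12).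

The pair to look at next is N5 and C1. 100% into that stretch the energy stands at -89.5 kcal/mol; C6-C3 is 1.41 Å long (bond order 1.25), N5-C1 is 1.51 Å long (1.10).

From the point at 100% of that stretch the energy has 24.3 kcal/mol yet to fall to the minimum at the product end of the path. The calculation gives a reaction energy of -113.8 kcal/mol between the minima at the two ends of the path, in electronic energy at B3LYP-D3(BJ)/def2-SVP in the gas phase.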